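Only the drawn structures, the bonds that change and the question lay before the forecaster; every number of the calculation stayed hidden from it. The reaction as drawn is `CCOC(=O)C(=O)N[c:7]1c(C(=O)Nc2nccs2)nc[cH:1][cH:2]1.[CH3:3]>>CCOC(=O)C(=O)N[C:7]1C(C(=O)Nc2nccs2)=NC=[CH:1][C@H:2]1[CH3:3]`. The substrate holds a six-membered ring with one ring nitrogen. C7 carries an amide nitrogen whose acyl chain ends in an ethyl ester group, and the next ring carbon carries a carboxamide linked to a five-membered ring with sulfur and nitrogen. C2 is a ring carbon bearing hydrogen, set between C7 and C1. The bond drawn as new is C2-C3, which forms between C2 and the radical carbon C3 of the methyl radical. In the product as drawn, C2 carries both hydrogen and C3, and the unpaired electron stands on C7. As drawn, the step is an addition of a small carbon radical to a carbon of a six-membered aromatic ring.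

The forecaster judged that this substrate should do somewhat better than an unactivated benzene ring. It reasoned that para attack would place spin density on the electronegative ring nitrogen, which should accommodate it well. The forecaster mistakenly thought that the carboxamide on the neighbouring ring carbon would extend the delocalization; that carbon is meta to C2, so the spin does not spread into the carboxamide. The forecaster expected the amide nitrogen on C7 to stabilize the adjacent spin, although its two carbonyl groups should reduce that donation. The forecaster argued that this donor and the acceptor groups would make the addition more exothermic and lower the barrier. The forecaster assumed that methyl would be nearly neutral in polarity, so the electron-poor ring should help a little. The forecaster judged that the substituent next to C2 would add little cost. The forecaster reasoned that a clearly exothermic step should have an early transition state, with the forming C2-C3 bond remaining long.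

Barriers count from the separated molecules, in gas-phase electronic energy. OrbMol v2 (a neural network potential) supplied both geometries and energies. The step faces a 6.3 kcal/mol barrier. The blind guess of 6.0 kcal/mol for the barrier was 0.3 kcal/mol too low. Across the whole step comes a -18.9 kcal/mol reaction energy, between the isolated, relaxed molecules of the two sides. One initial conformer lies behind the barrier.

The geometry begins with the two ring bonds at C2. The reactant has C7-C2 at 1.40 Å in the path's first minimum and C2-C1 measuring 1.38 Å at the reactant end of the path. The transition state has C7-C2 measuring 1.42 Å at the saddle and C2-C1 measuring 1.40 Å at the saddle point. The product has C7-C2 at 1.50 Å in the path's last minimum and C2-C1 measuring 1.49 Å at the product end of the path. The new bond appears in the product with C2-C3 measuring 1.55 Å at the product end of the path. The computed saddle point has a C2-C3 distance of 2.21 Å at the transition state. The forecast of 2.31 Å for C2-C3 turned out 0.10 Å too long. The potential was fitted to ωB97M-V in def2-TZVPD. The energy of the separated reactants was raised by four tenths of a kcal/mol, to match DFT on similar steps.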